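As drawn in `[H]/[N:6]=[CH:7]\C.C#C[C:1](C)([OH:9])[CH2:3]C>>C#C[C:1](C)=[O:9].C[CH:7]([NH2:6])[CH2:3]C`, the tertiary alcohol `C#C[C:1](C)([OH:9])[CH2:3]C` carries four groups on C1: an ethynyl group, a methyl group, the hydroxyl group made up of O9 and H9, and an ethyl group attached through its methylene carbon C3. These four groups are all different, and the drawing states no configuration at C1. The partner `[H]/[N:6]=[CH:7]\C` is an imine: C7 bears a methyl group and a hydrogen, and N6 bears a hydrogen of its own. Steps of two public data sets, computed anew, with the same pattern of forming, breaking and order-changing bonds between the same elements make up its class.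

Between the two molecules, C7-C3 forms and N6-H9 forms. Inside the alcohol, C3-C1 breaks and H9-O9 breaks. The ethyl group thus passes from C1 to C7, and H9 passes from O9 to N6. Both of these fragments leave the alcohol and end on the imine. C1-O9 rises to a double bond, and C7-N6 drops to a single bond. At the saddle point the reacting atoms C1, O9, H9, N6, C7 and C3 form a ring of six atoms. The ethynyl and methyl groups on C1, the methyl group on C7 and the methyl end of the ethyl group hold no changing bond.

The products are the ketone `C#C[C:1](C)=[O:9]`, with a new carbonyl group at C1, and the primary amine `C[CH2:3][CH:7](C)[NH2:6]`, with the new carbon-carbon bond at C7 and the former H9 now on N6. C7 now bears four different groups, and the drawing states no configuration there. No atom in any of the four molecules carries a formal charge as drawn.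

Counted from the separated molecules: electronic energies, gas phase, geometries from B3LYP-D3(BJ)/def2-SVP throughout. This step's barrier is 63.3 kcal/mol at M06-2X/def2-TZVP and 63.6 kcal/mol at ωB97M-V/def2-TZVP: it moves by +0.3 kcal/mol. Its class, 130 steps computed alike, has a median of +0.6 kcal/mol for that change, with eight of ten from -0.6 kcal/mol to +1.4 kcal/mol: this step lies inside that span. The barrier at M06-2X/def2-TZVP with the class's median added came within 1.2 kcal/mol of the barrier at ωB97M-V/def2-TZVP in eight of ten or more of these steps: allow for as much on a next step of the class. For this step too the sum came within the allowance: 63.9 kcal/mol, 0.3 kcal/mol from its barrier at ωB97M-V/def2-TZVP; without the median added the miss is 0.3 kcal/mol; this step is itself among the 130 steps counted.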